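What can be read off the drawings before any energy is known? In `[O-:8][N+:6]#[C:4]Cl` the carbon C4 carries a chlorine and is joined to N6, which bears the oxide oxygen O8. In `[CH2:3]=[C:7](COC)C(=O)OC` the alkene carbon C7 holds a methyl ester group and a methoxymethyl group, while C3 is an unsubstituted methylene end. Two bonds form, C4-C7 and O8-C3, and the product `COC[C@:7]1(C(=O)OC)[CH2:3][O:8][N:6]=[C:4]1Cl` is a ring with C7 as a carbon bearing four carbon neighbours.

How high should the climb be? The forecaster reasoned that making a fully substituted carbon beside the chlorine-bearing ring carbon would cost something. It thought that the ester would give only limited electronic help, and it expected a barrier above that of a simple terminal alkene. For the reaction energy the forecaster argued that trading two pi bonds for two sigma bonds and cancelling the charge separation should release much energy, and it expected the lost conjugation with the ester to trim that gain.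

A number needs a convention: energies are given in electronic energy at ωB97M-V/def2-TZVP//B3LYP-D3(BJ)/def2-SVP in the gas phase, unless something else is named, and a barrier is counted from the separated molecules. For this saddle point, whose reacting atoms form a ring of five, the calculation finds an 8.9 kcal/mol barrier in electronic energy above the separated molecules at ωB97M-V/def2-TZVP//B3LYP-D3(BJ)/def2-SVP in the gas phase. On the height of the climb, the blind forecast of 14.5 kcal/mol for the barrier in electronic energy above the separated molecules at ωB97M-V/def2-TZVP//B3LYP-D3(BJ)/def2-SVP in the gas phase lies 5.6 kcal/mol over the calculated value. The blind forecast of -40.0 kcal/mol for the reaction energy in electronic energy between the separate, relaxed molecules of the two sides at ωB97M-V/def2-TZVP//B3LYP-D3(BJ)/def2-SVP in the gas phase lies 17.4 kcal/mol over the calculated value.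

Which kind of energy is meant? As a next stage, going from electronic energy to electronic energy with zero-point energy at B3LYP-D3(BJ)/def2-SVP in the gas phase raises the barrier, counted from the separated molecules, by 1.1 kcal/mol. Then going from electronic energy to enthalpy at B3LYP-D3(BJ)/def2-SVP in the gas phase moves the barrier, counted from the separated molecules, by 0.1 kcal/mol, which counts as about the same. The free energy of activation is the free energy of the saddle point minus that of the chosen starting point, thermal and entropic terms included. With the harmonic treatment, going from electronic energy to free energy (harmonic, 1 atm) at B3LYP-D3(BJ)/def2-SVP in the gas phase raises the barrier, counted from the separated molecules, by 14.9 kcal/mol. Changing the standard state, one arrives at a 21.9 kcal/mol barrier in free energy (harmonic, 1 M) above the separated molecules at ωB97M-V/def2-TZVP//B3LYP-D3(BJ)/def2-SVP in the gas phase. Treating the low modes after Grimme leaves a 21.3 kcal/mol barrier in free energy (low modes after Grimme, 1 M) above the separated molecules at ωB97M-V/def2-TZVP//B3LYP-D3(BJ)/def2-SVP in the gas phase.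

From where is the count taken? Starting at the other zero, the same saddle point stands as a 10.7 kcal/mol barrier in electronic energy above the complex of the two partners at ωB97M-V/def2-TZVP//B3LYP-D3(BJ)/def2-SVP in the gas phase.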